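`C=C/[CH:2]=[N+:6](/C)[O-:5].COB(OC)[C:4]#[CH:3]`

Five atoms make up the ring in which the bonds change: C2, N6 and O5 in one molecule, C3 and C4 in the other. The step as drawn is `C=C/[CH:2]=[N+:6](/C)[O-:5].COB(OC)[C:4]#[CH:3]>>C=C[C@@H:2]1[N:6](C)[O:5][C:4](B(OC)OC)=[CH:3]1`. The step drawn here, read from left to right, is a 1,3-dipolar cycloaddition of a nitrone to an alkyne.

Take the left-hand molecule first. C2 carries a hydrogen and a vinyl group and is double-bonded to N6. N6 carries a methyl group and a formal plus charge, and O5 is bonded to N6 with a formal minus charge. In the right-hand molecule, C3 is the end of the triple bond and carries a hydrogen, while C4 carries boron, which in turn holds two methoxy groups.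

Reading across the arrow, C3 ends up bonded to C2 and C4 to O5, so the five atoms close into one ring, with the vinyl group on C2, the methyl group on N6 and the boron on C4. C2-C3 and O5-C4 are the two new bonds. C2-N6 drops to a single bond. C3-C4, a triple bond on the left of the arrow, is a double bond on the right. C2 ends up with four different groups on it.

For the numbers that follow, unless the sentence names something else, read every energy as electronic energy at B3LYP-D3(BJ)/def2-SVP in the gas phase and every barrier as measured from the complex of the two partners. In the same way, bond orders are Wiberg bond orders in the IAO basis and charges are IAO charges.

The pairs to watch are C2 with C3 and O5 with C4. Once 1% of the stretch of the path in which the bonds change lies behind, the electronic energy at B3LYP-D3(BJ)/def2-SVP in the gas phase has come to 7.7 kcal/mol above the complex of the two partners; C2-C3 measures 2.56 Å (bond order 0.07), O5-C4 measures 2.55 Å (0.05).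

Where does the transition state lie on this stretch? The transition state comes at 37% of the stretch of the path in which the bonds change.

How high does the climb go? The climb comes out as a barrier of 19.1 kcal/mol in electronic energy above the complex of the two partners at B3LYP-D3(BJ)/def2-SVP in the gas phase. Next to that figure stands a barrier of 21.6 kcal/mol in electronic energy above the complex of the two partners at ωB97M-V/def2-TZVP//B3LYP-D3(BJ)/def2-SVP in the gas phase.

Which of the two new bonds has come further at the top? At the transition state, O5-C4 is less advanced than C2-C3.

How far have C2-C3 and O5-C4 got there as a pair? The two forming bonds have made 36% of their change in bond order at the transition state, on average: by that measure (under 40% early, over 60% late) it is early; where it lies on the way, in per cent of the stretch, is another measure.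

Do C2-C3 and O5-C4 change together or one after the other? Along the path C2-C3 changes before O5-C4.

Where does each of them reach the middle of its change? C2-C3 reaches half of its change at 39% of the stretch of the path in which the bonds change, and O5-C4 reaches half of its change at 63% of that stretch.

The path has a single stage.

Back to C2-C3 and O5-C4 for one more look. Once 74% of the stretch of the path in which the bonds change lies behind, the electronic energy at B3LYP-D3(BJ)/def2-SVP in the gas phase has come to 5.0 kcal/mol above the complex of the two partners; C2-C3 measures 1.58 Å (bond order 0.89), O5-C4 measures 1.83 Å (0.67).

The point at 74% of that stretch is not the path's end: its energy stands 30.9 kcal/mol above the minimum at the product end of the path.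

The step shows a reaction energy that comes to -25.9 kcal/mol in electronic energy between the minima at the two ends of the path at B3LYP-D3(BJ)/def2-SVP in the gas phase.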